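`FC(F)(F)[C:3]#[N+:9][O-:6].CO[C:8]1=[CH:5]CCCC1=O`

You asked: if the group on C8 of a cyclohexenone is changed, how high is the barrier of its cycloaddition with a nitrile oxide, and what changes along with it?

Let us start with the drawings. Here is the methoxy member as drawn: `FC(F)(F)[C:3]#[N+:9][O-:6].CO[C:8]1=[CH:5]CCCC1=O>>CO[C@@:8]12C(=O)CCC[C@@H:5]1[C:3](C(F)(F)F)=[N:9][O:6]2`. One partner is the same in all four members: `[O-:6][N+:9]#[C:3]C(F)(F)F`. It is a chain of three reacting atoms, O6, N9 and C3, with a formal negative charge on O6 and a formal positive charge on N9. A trifluoromethyl group sits on C3. The other partner in this member is `CO[C:8]1=[CH:5]CCCC1=O`, a six-membered ring that holds a ketone. Its double bond joins C5 and C8. C5 carries one hydrogen and is joined to a ring methylene. C8 is joined to the carbonyl carbon and bears the methoxy group through its oxygen. The varied group therefore sits directly on a reacting atom, with the carbonyl group right beside it.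

The other three members change only that group: `O=C1CCC[CH:5]=[C:8]1Cl` is the chloro partner, `C[C:8]1=[CH:5]CCCC1=O` the methyl partner and `O=C1CCC[CH:5]=[C:8]1F` the fluoro partner. Sorted by the atom bound to C8, chloro and fluoro put a halogen there, methoxy puts an oxygen there and methyl puts a carbon there. C5 keeps its hydrogen in all four.

In every member the same two bonds form, C3-C5 and O6-C8, while C5-C8 drops to a single bond and C3-N9 drops from a triple to a double bond. At the transition state the reacting atoms form a ring of five atoms. The product, drawn for the methoxy member as `CO[C@:8]12[O:6][N:9]=[C:3](C(F)(F)F)[C@H:5]1CCCC2=O`, holds a five-membered ring of C3, N9, O6, C8 and C5, fused to the six-membered ring through C5-C8. C8 then bears O6, the carbonyl carbon, C5 and the varied group.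

Before any number, consider what a forecaster expected from these drawings alone. The forecaster reasoned that the group on C8 would matter in two ways: how much density it would push onto C5, and how much it would resist becoming a tetrahedral centre bearing the ring oxygen. The forecaster expected the lowest barrier for fluoro because fluorine would be the smallest group and should stabilise the forming carbon-oxygen bond at C8. Methoxy should come next: its oxygen lone pair would make C5 more nucleophilic, though its size and the lost conjugation would hold it back from fluoro. Chloro should sit third, as a weaker lone-pair donor that would withdraw from C5 and would be larger than fluorine. Methyl should carry the highest barrier, with only a weak push and nothing to stabilise the new carbon-oxygen bond at C8.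

Now to the calculation. For all that follows, unless the sentence names something else, read every energy as electronic energy at ωB97M-V/def2-TZVP on geometries from B3LYP-D3(BJ)/def2-SVP in the gas phase and every barrier as measured from the separated molecules. Here are the four climbs. The blind forecast that the barriers would rise in the order the fluoro member, the methoxy member, the chloro member and the methyl member does not hold: in rising order of the barrier in electronic energy above the separated molecules at ωB97M-V/def2-TZVP//B3LYP-D3(BJ)/def2-SVP in the gas phase: the methoxy member, 10.0 kcal/mol, and the methyl member, 10.7 kcal/mol, about the same; the fluoro member, 13.0 kcal/mol, and the chloro member, 13.2 kcal/mol, about the same. Spread over the series, that comes to a range of 3.2 kcal/mol between the lowest and the highest value of the barrier in electronic energy above the separated molecules at ωB97M-V/def2-TZVP//B3LYP-D3(BJ)/def2-SVP in the gas phase in the series. A second reading of the same four climbs comes with a range of 4.8 kcal/mol between the lowest and the highest value of the barrier in electronic energy above the separated molecules at B3LYP-D3(BJ)/def2-SVP in the gas phase in the series.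

What else changes from member to member? Take one quantity at a time, and begin with the energy of the whole reaction. In rising order of the reaction energy in electronic energy between the separate, relaxed molecules of the two sides at ωB97M-V/def2-TZVP//B3LYP-D3(BJ)/def2-SVP in the gas phase: the fluoro member, -56.4 kcal/mol, and the methoxy member, -56.3 kcal/mol, about the same; the methyl member, -52.2 kcal/mol; the chloro member, -50.3 kcal/mol. Does the reaction energy go along with the barrier here? Among the four members, in two of the three pairs that differ in both, the lower barrier in electronic energy above the separated molecules at ωB97M-V/def2-TZVP//B3LYP-D3(BJ)/def2-SVP in the gas phase goes with the lower reaction energy between the separate, relaxed molecules of the two sides, in the other one with the higher: the two do not go one way together; in one further pair the barrier differs though the reaction energy does not. Now we step inside the transition state. The charges are IAO charges and the bond orders are of Wiberg's kind, in the IAO basis, at B3LYP-D3(BJ)/def2-SVP.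

How far have the new bonds come at that point? The transition state is early in all four members. Take the two bonds one member at a time. C3-C5 has covered 28% of the way to its product bond order at the transition state of the methoxy member, while O6-C8 has covered 10% of the way to its product bond order. Turning to chlorine on C8, C3-C5 has covered 35% of the way to its product bond order at the transition state of the chloro member, and O6-C8 has covered 15% of the way to its product bond order. With the methyl group in its place, C3-C5 has covered 31% of the way to its product bond order at the transition state of the methyl member, and O6-C8 has covered 16% of the way to its product bond order. Fluorine on C8 comes with these figures: C3-C5 has covered 32% of the way to its product bond order at the transition state of the fluoro member, and O6-C8 has covered 15% of the way to its product bond order. At the transition state of the methoxy member, C3-C5 is further along than O6-C8, and at the transition state of the chloro member, C3-C5 is further along than O6-C8. At the transition state of the fluoro member, C3-C5 is further along than O6-C8.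

The atom that bears the varied group is C8, and its charge is the next quantity. In rising order of the charge on C8 at the transition state: the chloro member, -0.05 e; the methyl member, 0.00 e; the methoxy member, 0.17 e; the fluoro member, 0.26 e. Does the charge on C8 at the transition state go along with the barrier? Among the four members, in two of the four pairs that differ in both, the lower barrier in electronic energy above the separated molecules at ωB97M-V/def2-TZVP//B3LYP-D3(BJ)/def2-SVP in the gas phase goes with the more negative charge on C8 at the transition state, in the other two with the more positive: the two do not go one way together. The other carbon of the drawn double bond is C5. In rising order of the charge on C5 at the transition state: the fluoro member, -0.17 e, and the methoxy member, -0.17 e, about the same; the chloro member, -0.13 e, and the methyl member, -0.12 e, about the same. O6 forms the new bond to C8 in the ring. In rising order of the charge on O6 at the transition state: the methoxy member, -0.32 e; the fluoro member, -0.28 e, and the methyl member, -0.28 e, and the chloro member, -0.27 e, about the same.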